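Question: for the cycloaddition `F/[CH:9]=[CH:6]/[CH:2]=[CH2:3].N#CCOC(=O)[CH:4]=[CH2:1]>>N#CCOC(=O)[C@@H:4]1[C@H:9](F)[CH:6]=[CH:2][CH2:3][CH2:1]1`, state what happens at the reacting atoms and what value "the barrier" takes when the level of theory is varied.

Answer. Two bonds have to be made. C3-C1 forms between the methylene end of the diene `[CH2:3]=[CH:2]/[CH:6]=[CH:9]/F` and the methylene end of the acrylate `[CH2:1]=[CH:4]C(=O)OCC#N`. C9-C4 forms between the carbon that bears fluorine and the carbon that bears the ester group. No bond is broken outright. C3-C2 drops to a single bond, C6-C9 drops to a single bond and C1-C4 drops to a single bond, while C2-C6 rises to a double bond. The product `N#CCOC(=O)[C@H]1CCC=C[C@H]1F` is a cyclohexene with fluorine and the ester group on neighbouring ring carbons. At the transition state the reacting atoms form a ring of six atoms, the approach is endo, and the diene is s-cis.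

How high does this saddle point lie, and how does the answer depend on the level chosen for the energy? A convention is needed for any such figure: energies are given in electronic energy at ωB97M-V/def2-TZVP//B3LYP-D3(BJ)/def2-SVP in the gas phase, unless something else is named, and a barrier is counted from the separated molecules. Under that convention the calculation gives a 14.2 kcal/mol barrier in electronic energy above the separated molecules at ωB97M-V/def2-TZVP//B3LYP-D3(BJ)/def2-SVP in the gas phase.

What do the other levels make of the same geometries? Side by side, with the saddle point and the minima on both sides kept as optimised at B3LYP-D3(BJ)/def2-SVP, the barrier in electronic energy above the separated molecules in the gas phase comes to 6.4 kcal/mol at B3LYP-D3(BJ)/def2-SVP, 16.8 kcal/mol at B3LYP/6-31G(d), 8.6 kcal/mol at PBE0-D3(BJ)/def2-TZVP, 14.0 kcal/mol at ωB97X-D/6-311+G(d,p) and 14.2 kcal/mol at ωB97M-V/def2-TZVP.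

The remaining entries can be read as shifts against the level at which the geometries were optimised. For the hybrid functional with the triple-zeta basis, set against B3LYP-D3(BJ)/def2-SVP, PBE0-D3(BJ)/def2-TZVP//B3LYP-D3(BJ)/def2-SVP raises the barrier, counted from the separated molecules, by 2.2 kcal/mol, both in electronic energy in the gas phase. For the range-separated functional with the Pople basis, set against B3LYP-D3(BJ)/def2-SVP, ωB97X-D/6-311+G(d,p)//B3LYP-D3(BJ)/def2-SVP raises the barrier, counted from the separated molecules, by 7.6 kcal/mol, both in electronic energy in the gas phase. Finally, set against B3LYP-D3(BJ)/def2-SVP, B3LYP/6-31G(d)//B3LYP-D3(BJ)/def2-SVP raises the barrier, counted from the separated molecules, by 10.3 kcal/mol, both in electronic energy in the gas phase.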